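The ring of atoms in which the bonds change belongs to the reaction `C=C[C:6](C(=O)OC)=[N+:1]=[N-:3].c1cc([C:2]#[CH:8])co1>>C=C[C@:6]1(C(=O)OC)[N:1]=[N:3][C:2](c2ccoc2)=[CH:8]1`: at the saddle point it holds five reacting atoms, C6, N1, N3, C2 and C8. The step drawn here, read from left to right, is a 1,3-dipolar cycloaddition of a diazo compound to an alkyne.

The structures can be read atom by atom. In `C=C[C:6](C(=O)OC)=[N+:1]=[N-:3]`, N1 carries a formal positive charge and N3 a formal negative charge, and C6 bears a vinyl group and the ester group. In `c1cc([C:2]#[CH:8])co1`, C2 bears the furan ring and C8 bears a hydrogen atom. Two bonds form: C6-C8 and N3-C2. C6-N1 drops to a single bond. C8-C2 is drawn triple in the alkyne and double in the product, `C=C[C@@:6]1(C(=O)OC)[CH:8]=[C:2](c2ccoc2)[N:3]=[N:1]1`. In that product, C6 carries the vinyl group, the ester group, N1 and C8, each by a single bond. The optimised saddle point is s-trans: the non-reacting carbonyl group on C6 has its oxygen on the side of its bond to C6 away from the double bond C6-N1.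

The drawings give no energy. The saddle point and the minima on both sides were optimised at B3LYP-D3(BJ)/def2-SVP, and every other level named below is a single point on those geometries. How high is the barrier at each level? How far does the number differ from one level to another? And how far does the reaction energy differ? The setting, unless another is named: electronic energy, B3LYP-D3(BJ)/def2-SVP, the gas phase, with a barrier measured from the separated molecules.

The shifts come before the barriers. What does the dispersion term contribute at the geometry's own level? At B3LYP-D3(BJ)/def2-SVP, in electronic energy, the D3(BJ) dispersion term lowers the barrier, counted from the separated molecules, by 7.6 kcal/mol. Three further levels exchange the functional, and two of them exchange the basis set as well. For one of these two, with B3LYP-D3(BJ)/def2-SVP as the reference, M06-2X/def2-TZVP//B3LYP-D3(BJ)/def2-SVP gives a barrier, counted from the separated molecules, that is 6.5 kcal/mol higher, in electronic energy in the gas phase. The other two levels share a functional. Where only the functional is exchanged, with B3LYP-D3(BJ)/def2-SVP as the reference, ωB97X-D/def2-SVP//B3LYP-D3(BJ)/def2-SVP gives a barrier, counted from the separated molecules, that is 3.5 kcal/mol higher, in electronic energy in the gas phase. Where the basis set is exchanged as well, with B3LYP-D3(BJ)/def2-SVP as the reference, ωB97X-D/def2-TZVP//B3LYP-D3(BJ)/def2-SVP gives a barrier, counted from the separated molecules, that is 6.9 kcal/mol higher, in electronic energy in the gas phase.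

Now the barriers themselves, level by level. The reference calculation finds a 16.1 kcal/mol barrier at B3LYP-D3(BJ)/def2-SVP in the gas phase, in electronic energy, above the separated molecules. Next comes a 23.7 kcal/mol barrier at B3LYP/def2-SVP//B3LYP-D3(BJ)/def2-SVP in the gas phase, in electronic energy, above the separated molecules, the value with the dispersion term removed. The following single point gives a 22.6 kcal/mol barrier at M06-2X/def2-TZVP//B3LYP-D3(BJ)/def2-SVP in the gas phase, in electronic energy, above the separated molecules. The saddle point then carries a 19.6 kcal/mol barrier at ωB97X-D/def2-SVP//B3LYP-D3(BJ)/def2-SVP in the gas phase, in electronic energy, above the separated molecules. The last of the series is a 23.0 kcal/mol barrier at ωB97X-D/def2-TZVP//B3LYP-D3(BJ)/def2-SVP in the gas phase, in electronic energy, above the separated molecules.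

Now the reaction energies, in the same order of levels. The reference calculation assigns the step a -40.3 kcal/mol reaction energy at B3LYP-D3(BJ)/def2-SVP in the gas phase, in electronic energy, between the separate, relaxed molecules of the two sides. Next comes a -32.7 kcal/mol reaction energy at B3LYP/def2-SVP//B3LYP-D3(BJ)/def2-SVP in the gas phase, in electronic energy, between the separate, relaxed molecules of the two sides. The following single point gives a -37.9 kcal/mol reaction energy at M06-2X/def2-TZVP//B3LYP-D3(BJ)/def2-SVP in the gas phase, in electronic energy, between the separate, relaxed molecules of the two sides. The step then carries a -46.4 kcal/mol reaction energy at ωB97X-D/def2-SVP//B3LYP-D3(BJ)/def2-SVP in the gas phase, in electronic energy, between the separate, relaxed molecules of the two sides. The last of the series is a -41.1 kcal/mol reaction energy at ωB97X-D/def2-TZVP//B3LYP-D3(BJ)/def2-SVP in the gas phase, in electronic energy, between the separate, relaxed molecules of the two sides.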